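`NC(=O)[C:6](COC/[CH:2]=[CH:1]/[CH:9]=[CH2:5])=[CH2:3]`

C6 carries a primary amide group and the methylene that starts the tether, and it is doubly bonded to C3, a bare terminal methylene. C2 carries the other end of that tether, which runs through an ether oxygen. C5 is the terminal methylene of a chain of four carbons, C2, C1, C9 and C5, with double bonds at C1-C2 and C5-C9. The reaction as drawn is `NC(=O)[C:6](COC/[CH:2]=[CH:1]/[CH:9]=[CH2:5])=[CH2:3]>>NC(=O)[C@@:6]12COC[C@H:2]1[CH:1]=[CH:9][CH2:5][CH2:3]2`. As drawn, from left to right, this step is an intramolecular Diels-Alder reaction. Two bonds form, C5-C3 and C2-C6. C3-C6, C5-C9 and C1-C2 each drop to a single bond, and C9-C1 rises to a double bond. The product holds a six-membered carbocycle fused to a five-membered ring that contains the ether oxygen. The transition state treated here has a trans ring fusion and is s-cis at the carbonyl group on C6.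

The forecaster reasoned that the short tether would burden the transition state. The amide on C6 should lower the electronic barrier through conjugation with the alkene. The forecaster thought that C6 becoming fully substituted would raise the barrier. The reactant should also have to pay to fold into the reactive shape.

Unless something else is named, barriers are counted from the reactant at its lowest located minimum and given in electronic energy, in the gas phase, at ωB97M-V/def2-TZVP//B3LYP-D3(BJ)/def2-SVP. The calculation places the saddle point at a barrier of 23.7 kcal/mol in electronic energy above the reactant at its lowest located minimum at ωB97M-V/def2-TZVP//B3LYP-D3(BJ)/def2-SVP in the gas phase. The blind forecast of 24.0 kcal/mol for the barrier in electronic energy above the reactant at its lowest located minimum at ωB97M-V/def2-TZVP//B3LYP-D3(BJ)/def2-SVP in the gas phase was 0.3 kcal/mol too high, which counts as a hit.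

With zero-point energy included, the step has a barrier of 24.6 kcal/mol in electronic energy with zero-point energy above the reactant at its lowest located minimum at ωB97M-V/def2-TZVP//B3LYP-D3(BJ)/def2-SVP in the gas phase. The enthalpy of activation is the enthalpy of the saddle point minus that of the reactant, each built from the electronic energy with zero-point and thermal terms added. In enthalpy, the step has a barrier of 23.2 kcal/mol in enthalpy above the reactant at its lowest located minimum at ωB97M-V/def2-TZVP//B3LYP-D3(BJ)/def2-SVP in the gas phase. Free energy comes next, with a barrier of 28.1 kcal/mol in free energy (harmonic, 1 atm) above the reactant at its lowest located minimum at ωB97M-V/def2-TZVP//B3LYP-D3(BJ)/def2-SVP in the gas phase. The treatment of the low modes after Grimme gives a barrier of 26.8 kcal/mol in free energy (low modes after Grimme, 1 atm) above the reactant at its lowest located minimum at ωB97M-V/def2-TZVP//B3LYP-D3(BJ)/def2-SVP in the gas phase. The change of standard state leaves a barrier of 28.1 kcal/mol in free energy (harmonic, 1 M) above the reactant at its lowest located minimum at ωB97M-V/def2-TZVP//B3LYP-D3(BJ)/def2-SVP in the gas phase and a barrier of 26.8 kcal/mol in free energy (low modes after Grimme, 1 M) above the reactant at its lowest located minimum at ωB97M-V/def2-TZVP//B3LYP-D3(BJ)/def2-SVP in the gas phase.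

The level of theory is the next thing to vary. On the geometries optimised at B3LYP-D3(BJ)/def2-SVP, the saddle point's and those of the minima on both sides, the barrier in electronic energy above the reactant at its lowest located minimum in the gas phase comes to 19.2 kcal/mol at B3LYP-D3(BJ)/def2-SVP, 20.8 kcal/mol at M06-2X/6-31G(d), 17.1 kcal/mol at PBE0-D3(BJ)/def2-SVP, 23.2 kcal/mol at ωB97X-D/def2-SVP and 23.7 kcal/mol at ωB97M-V/def2-TZVP. Each functional can also be set against the level of the geometries. Going from B3LYP-D3(BJ)/def2-SVP to M06-2X/6-31G(d)//B3LYP-D3(BJ)/def2-SVP, in electronic energy in the gas phase, raises the barrier, counted from the reactant at its lowest located minimum, by 1.6 kcal/mol. Going from B3LYP-D3(BJ)/def2-SVP to PBE0-D3(BJ)/def2-SVP//B3LYP-D3(BJ)/def2-SVP, in electronic energy in the gas phase, lowers the barrier, counted from the reactant at its lowest located minimum, by 2.1 kcal/mol. Going from B3LYP-D3(BJ)/def2-SVP to ωB97X-D/def2-SVP//B3LYP-D3(BJ)/def2-SVP, in electronic energy in the gas phase, raises the barrier, counted from the reactant at its lowest located minimum, by 4.0 kcal/mol.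

What remains is where the step leads. The forecaster expected a strongly negative reaction energy, since pi bonds give way to new carbon-carbon single bonds. It expected the fused product and the lost conjugation between amide and alkene to temper this slightly.

The path ends with a reaction energy that comes to -30.2 kcal/mol in electronic energy between the minima at the two ends of the path at B3LYP-D3(BJ)/def2-SVP in the gas phase. The step shows a reaction energy that comes to -34.5 kcal/mol in electronic energy between the minima at the two ends of the path at ωB97M-V/def2-TZVP//B3LYP-D3(BJ)/def2-SVP in the gas phase. The calculation also reports a reaction energy that comes to -31.8 kcal/mol in electronic energy between the reactant and the product, each at its lowest located minimum at ωB97M-V/def2-TZVP//B3LYP-D3(BJ)/def2-SVP in the gas phase. The blind forecast of -38.0 kcal/mol for the reaction energy in electronic energy between the reactant and the product, each at its lowest located minimum at ωB97M-V/def2-TZVP//B3LYP-D3(BJ)/def2-SVP in the gas phase was 6.2 kcal/mol too low.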